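`C/[C:6]([C:3](=O)O)=[CH:2]/[O:5]O`

C3-O5 has to form, while C3-C6 and C2-O5 have to break, in `C/[C:6]([C:3](=O)O)=[CH:2]/[O:5]O>>C[C:6]#[CH:2].O=[C:3](O)[O:5]O`. The class of this step gathers steps that start from one molecule, drawn from a public data set and recomputed at one level, in each of which, as here, a carbon-oxygen bond forms, a carbon-carbon bond breaks, a carbon-oxygen bond breaks and a carbon-carbon double bond becomes a triple bond. In the steps of one class the same bonds change and the same ones share an atom; the members have at most 10 non-hydrogen atoms.

What does the reactant carry at its reacting atoms? C6 and C2 are joined by a double bond. C6 bears a methyl group and C3, the carbon of a carboxylic acid group, which holds a carbonyl oxygen and a hydroxyl group. C2 bears one hydrogen and O5, and O5 carries a hydroxyl group, which makes a hydroperoxy group on C2. The double bond is drawn with C3 and O5 on the same side.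

Which atoms make up the reacting core? There are four: C3, O5, C2 and C6. At the saddle point they form a ring of four atoms.

What comes out? One molecule gives two, and the carbon chain is split between C3 and C6. The product `[CH:2]#[C:6]C` is propyne, with three carbons: C6-C2 rises to a triple bond. The product `O=[C:3](O)[O:5]O` has C3 as its only carbon, and C3 now bears a carbonyl oxygen, a hydroxyl group and the hydroperoxy group through O5.

B3LYP-D3(BJ)/def2-SVP, gas phase, for energies, geometries and harmonic frequencies alike; in this class one molecule passes through the saddle point, and both barriers count from the minimum at the reactant end of the path. To the electronic barrier is added the change in zero-point energy, the energy that a molecule's vibrations keep even at absolute zero. The electronic barrier of this step, 87.5 kcal/mol, becomes 83.4 kcal/mol with zero-point energy: the correction amounts to -4.1 kcal/mol. 78 steps of the class are counted: their median correction is -3.4 kcal/mol, and four of five run from -4.2 kcal/mol to -2.4 kcal/mol; this step's correction lies inside that range. On a further step of the class take 3.4 kcal/mol off the electronic barrier and keep a margin of 1.0 kcal/mol: that held in at least four of five counted steps. Tried on this step: 87.5 kcal/mol with 3.4 kcal/mol taken off comes to 84.1 kcal/mol; the calculation gives 83.4 kcal/mol: 0.7 kcal/mol off, inside the margin.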